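A forecaster given this step could see the drawn structures, the bonds that change, the level and the medium, and could see no number of the calculation. The step as drawn is `O=[C:8]1[CH2:6]/[C:3](=C/c2ccncc2)[O:4]1>>O=[C:8]=[O:4].C(c1ccncc1)=[C:3]=[CH2:6]`. As drawn, from left to right, this step is a loss of carbon dioxide from a 4-alkylidene beta-lactone to an allene. The reactant is a four-membered lactone ring carrying an exocyclic double bond, and a pyridyl ring stands at the outer end of that double bond. In the ring, C8 is the carbonyl carbon, C6 is a methylene carbon, O4 is the ring oxygen and C3 is the carbon that carries the exocyclic double bond. C6 links C8 to C3, and O4 links C3 back to C8. The drawing requires C6-C8 and O4-C3 to break. C6-C3 rises to a double bond and C8-O4 rises to a double bond. C8 then holds two oxygen atoms in carbon dioxide, and C3 becomes the central carbon of the allene, with C6 as its methylene end.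

The forecaster reasoned that both ring bonds would break in a single event. It reasoned that negative charge developing on O4 would spread into the carbonyl at C8. The forecaster held that the pyridyl ring should conjugate with the developing allene and should ease the barrier, on the mistaken premise that the ring stabilises positive character at C3; this ring is in fact electron-withdrawing. The forecaster thought that the vinylic carbon-oxygen bond would be costly to stretch. Opening the small ring should pay back part of the energy spent, and a four-centre process should carry an orbital-symmetry cost. The forecaster concluded that these terms would fix one estimate of the barrier. It expected the carbon-oxygen bond to be stretched further than the carbon-carbon bond at the transition state. It pictured that transition state as central on the path.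

Energies come next. Barriers are counted from the minimum at the reactant end of the path; unless something else is named they are given in electronic energy, in the gas phase, at ωB97X-D/def2-TZVP//B3LYP-D3(BJ)/def2-SVP. The balance of the step is a reaction energy in electronic energy between the minima at the two ends of the path at ωB97X-D/def2-TZVP//B3LYP-D3(BJ)/def2-SVP in the gas phase that comes to -1.9 kcal/mol. The climb on the way is a 53.7 kcal/mol barrier in electronic energy above the minimum at the reactant end of the path at ωB97X-D/def2-TZVP//B3LYP-D3(BJ)/def2-SVP in the gas phase. The blind forecast of 36.0 kcal/mol for the barrier in electronic energy above the minimum at the reactant end of the path at ωB97X-D/def2-TZVP//B3LYP-D3(BJ)/def2-SVP in the gas phase came out 17.7 kcal/mol too low.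

The geometry of the ring bonds is the next question. The optimised structures have C6-C8 at 1.53 Å at the reactant end of the path and C6-C8 at 1.80 Å at the transition state. The forecast of 2.05 Å for C6-C8 came out 0.25 Å too long. The other ring bond appears as O4-C3 at 1.40 Å at the reactant end of the path and O4-C3 at 2.17 Å at the transition state. The forecast of 2.15 Å for O4-C3 came out 0.02 Å too short, which counts as a hit.

For the bonding itself, charges are IAO charges and bond orders are Wiberg bond orders in the IAO basis, at B3LYP-D3(BJ)/def2-SVP. The saddle point has a C6-C8 bond order of 0.54 at the transition state and an O4-C3 bond order of 0.18. The two bonds that end as double bonds stand at a C6-C3 bond order of 1.32 and a C8-O4 bond order of 1.48. C6-C8 has made 43% of its change in bond order, while O4-C3 has made 81% of its change in bond order. On average the two breaking bonds stand at 62% of their change in bond order, and the calculation adds a synchronicity of 0.69 at the transition state. The blind forecast that the transition state would be central does not hold: this is a late transition state.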